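You ask: which bonds change, and in what sequence, when these two molecules meet in `C[C:2](C)=[O+:8][O-:9].[NH3:7]>>C[C:2](C)([O:8][OH:9])[NH2:7]`?

Let us start with the frontier orbitals, and for that the two molecules need names. Partner A is `C[C:2](C)=[O+:8][O-:9]`, which bears C2, O8 and O9, and partner B is `[NH3:7]`, which bears H7 and N7. Partner A has the HOMO of partner A at -6.0 eV at B3LYP-D3(BJ)/def2-SVP and the LUMO of partner A at -1.6 eV at B3LYP-D3(BJ)/def2-SVP. Partner B has the HOMO of partner B at -6.9 eV at B3LYP-D3(BJ)/def2-SVP and the LUMO of partner B at 1.4 eV at B3LYP-D3(BJ)/def2-SVP. Which pairing of filled and empty orbital lies closer? The gap from the HOMO of partner B to the LUMO of partner A at B3LYP-D3(BJ)/def2-SVP, 5.3 eV, is smaller than the gap from the HOMO of partner A to the LUMO of partner B at B3LYP-D3(BJ)/def2-SVP, 7.4 eV.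

Now look at the drawing. The step drawn here, read from left to right, is an addition of an N-H bond across a carbonyl oxide. C2 carries two methyl groups and a double bond to O8. O8 bears the positive formal charge, and O9, attached to O8, bears the negative one. In the product, C2-N7 and O9-H7 form, N7-H7 breaks, and C2-O8 drops to a single bond. H7 thus travels from N7 to O9.

How long are these three bonds at the transition state? The optimised structure has 2.04 Å for C2-N7 and 1.75 Å for O9-H7 and 1.06 Å for N7-H7 at the transition state. How far has each come? Here, the bond orders are of Wiberg's kind, in the IAO basis and the charges are IAO charges, at B3LYP-D3(BJ)/def2-SVP. C2-N7 has made 37% of its change in bond order at the transition state, while O9-H7 has made 11% of its change in bond order. For the bond that breaks, N7-H7 has made 12% of its change in bond order. Where does that place the transition state between the two ends? The saddle point is early. As for the sequence, along the path C2-N7 changes before N7-H7, and along the path O9-H7 and N7-H7 change together. Along the path the bonds change in one stage.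

How much charge has passed between the partners by then? In the calculation, partner B has given up 0.20 e of charge at the transition state, and partner A has taken up 0.20 e of charge at the transition state.

Now for the energies: the level is ωB97M-V/def2-TZVP//B3LYP-D3(BJ)/def2-SVP in the gas phase, the energies are given in electronic energy and a barrier is counted from the complex of the two partners, unless something else is named. What does it cost to bend each partner into its shape at the transition state? The electronic distortion energy of partner A at B3LYP-D3(BJ)/def2-SVP in the gas phase, 16.3 kcal/mol, is larger than that of partner B, 2.1 kcal/mol. Once bent, the two meet with an electronic interaction energy of -22.7 kcal/mol between the two distorted partners at the transition state at B3LYP-D3(BJ)/def2-SVP in the gas phase. How high is the climb? The calculation gives a 6.9 kcal/mol barrier at ωB97M-V/def2-TZVP//B3LYP-D3(BJ)/def2-SVP in the gas phase, in electronic energy, above the complex of the two partners. And where does the step end? Its end comes with a reaction energy of -33.3 kcal/mol at ωB97M-V/def2-TZVP//B3LYP-D3(BJ)/def2-SVP in the gas phase, in electronic energy, between the minima at the two ends of the path.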